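How far along its path does the saddle point of this step lie, and does it go with the rest of its class?

Start at the reactant end of the path, with every bond as the left side draws it: `C[N-:6][N+:5]#[C:9]C(F)(F)F.C/[CH:3]=[CH:4]/C>>C[N:6]1[N:5]=[C:9](C(F)(F)F)[C@@H:3](C)[C@@H:4]1C`. As drawn, from left to right, this step is a 1,3-dipolar cycloaddition of a nitrile imine to an alkene.

Take the two partners as they stand at that end. The nitrile imine `C[N-:6][N+:5]#[C:9]C(F)(F)F` is a chain of three atoms, C9, N5 and N6. C9 and N5 are joined by a triple bond, N5 and N6 by a single bond. N5 carries the formal positive charge and N6 the formal negative charge. A methyl group sits on N6 and a trifluoromethyl group sits on C9, so each end of the chain bears one substituent, while N5 in the middle bears none.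

The alkene `C/[CH:3]=[CH:4]/C` is a chain of four carbons with its double bond, C3-C4, in the middle. C3 and C4 each carry one hydrogen and one methyl group, and the two methyl groups stand trans across the double bond as drawn.

On the right stands `C[C@@H:3]1[C:9](C(F)(F)F)=[N:5][N:6](C)[C@H:4]1C`, and reading it atom by atom tells us what has to happen. Its ring has five members: N6, N5, C9, C3 and C4, in that order around. All the atoms of both partners end up in this one product, and the formal charges on N5 and N6 are gone.

Two bonds form. C9-C3 is a new bond, joining the carbon that bears the trifluoromethyl group to one alkene carbon. N6-C4 is a new bond, joining the nitrogen that bears the methyl group to the other alkene carbon. C9-N5 drops to a double bond, the one double bond of the ring. C3-C4 drops to a single bond. The N6-N5 bond is drawn single on both sides of the arrow.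

C3 and C4 are stereocentres in the product as drawn, each with its hydrogen and its methyl group. C3 stands next to C9 and its trifluoromethyl group, and C4 stands next to N6 and its methyl group.

The question for the path is how far C9-C3 and N6-C4 have come at the saddle point.

A bond's progress is the share made of its change in Wiberg bond order from end to end of the path; the energies, electronic, in the gas phase, at B3LYP-D3(BJ)/def2-SVP, count from the complex of the two partners. This step's barrier is 8.7 kcal/mol and its reaction energy -64.5 kcal/mol. The saddle point in numbers: C9-C3 2.24 Å (bond order 0.26) and N6-C4 2.62 Å (bond order 0.15). There the two forming bonds have come 21% of their way on the mean; in its class, 273 steps computed alike, the median is 23% and eight of ten lie between 19% and 26%: this step lies inside that span. Halved at the median of their reaction energies, -56.0 kcal/mol, these steps show a median of 22% at the saddle points of the more downhill half and of 25% in the other half: in this class the bonds have come less far at the saddle points of the more downhill steps; this step is of the more downhill half. The 87 classes computed alike, cut in three by their median reaction energies: in the most downhill third (-107.9 kcal/mol to -31.5 kcal/mol) the classes' saddle points lie at a median of 27%, in the middle third at 39%, in the third at the uphill end (-9.5 kcal/mol to +39.7 kcal/mol) at 51%; this step's class, at -56.0 kcal/mol, is of the first third; for related steps textbooks know this direction, the more downhill the earlier the saddle point, as the Hammond postulate. In this step's class the bonds have come within 4 points of the class's median in eight of ten or more of the steps: so much to allow for on a next step of the class; less far the more downhill that next step is.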